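What the forecaster could see was the drawn reaction, `C[CH:9]1O[C:6](=O)[N:8](N)[C:4]1=O>>C[CH:9]1O[C:6]1=O.N[N:8]=[C:4]=O`, together with the list of bonds that change; what it could not see was any number of the calculation. The reactant `C[CH:9]1O[C:6](=O)[N:8](N)[C:4]1=O` is a five-membered ring in which C9 bears a methyl group and N8 an amino group. C9 is bonded to C4 and to the ring oxygen, and N8 stands between C4 and C6. The products are `C[CH:9]1O[C:6]1=O`, a three-membered ring made of C9, the oxygen and C6, and `N[N:8]=[C:4]=O`, which keeps N8 and C4. Between the two drawings C9-C6 forms, C9-C4 breaks and N8-C6 breaks.

The forecaster reasoned that the product side would be costly. It expected the small ring to be expensive and the bonding in the departing fragment to repay only part of the loss. The barrier should lie above that cost, the forecaster argued, because two sigma bonds must break while C9 and C6 are pressed toward each other across the ring oxygen. The forecaster thought that no good orbital arrangement would assist this shift. It expected only slight help from the amino group on N8 and from the methyl group on C9. With so costly a product side, the transition state should look like the products. The forecaster assumed that N8-C6 would be largely broken there, since its cleavage would free C6 to accept C9. The forecaster pictured C9-C6 as compressed toward the length of the ring bond in the product, though it expected this bond to be incomplete.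

The energies are electronic energies at B3LYP-D3/TZVP in the gas phase, each side as the set optimised it, each molecule on its own: the energies and the saddle point come from the RGD1 data set, which assigned the saddle point to this reaction with a trained classifier and reports no path followed from it at a DFT level. Ours are the bond orders (Wiberg, IAO basis) and the IAO charges, at B3LYP-D3(BJ)/def2-SVP on the set's geometries.

At the saddle point the reacting atoms form a ring of four atoms, and the geometry comes before the energies. For the new bond, the optimised structure has a C9-C6 distance of 1.64 Å at the transition state; the forecast of 1.75 Å for C9-C6 was 0.11 Å too long, which counts as a hit. Its partner in the exchange at C9 appears in a comparison: C9-C4 at the transition state, 2.40 Å, is longer than C9-C6, 1.64 Å. The bond from nitrogen to the carbamate carbon shows an N8-C6 distance of 1.59 Å at the transition state. On this length, the forecast of 2.30 Å for N8-C6 was 0.71 Å too long.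

The bond orders describe the same picture in another measure. The bond order of C9-C4 at the transition state, 0.14, is smaller than that of N8-C6, 0.66. Expressed as shares, C9-C6 stands at 67% of its change in bond order at the transition state, C9-C4 stands at 85% of its change in bond order, and N8-C6 stands at 38% of its change in bond order. The three forming and breaking bonds have made 63% of their change in bond order on average. As to where the saddle point stands between the two sides, the blind forecast that the transition state would be late holds: this is a late transition state.

The energies remain. The calculation gives a reaction energy of 60.7 kcal/mol. The other direction meets a reverse barrier above the separate products that comes to 37.1 kcal/mol. The forward step has a barrier of 97.8 kcal/mol above the reactant; the blind forecast of 88.0 kcal/mol for the barrier was 9.8 kcal/mol too low.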